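`C/[N+:4]([CH2-:10])=[CH:6]/[C:8](C)=[O:7].CO[C:2]#[CH:3]>>CO[C:2]1=[CH:3][CH2:10][N:4](C)[C@H:6]1[C:8](C)=[O:7]`

`C/[N+:4]([CH2-:10])=[CH:6]/[C:8](C)=O.CS[C:2]#[CH:3]>>CS[C:2]1=[CH:3][CH2:10][N:4](C)[C@@H:6]1[C:8](C)=O`

Each of the two reactions drawn here, read from left to right, is a 1,3-dipolar cycloaddition of an azomethine ylide to an alkyne.

The single change between the two structures lies on C2 of the alkyne: the methoxy member carries a methoxy group there, the methylthio member a methylthio group. The atom attached to C2 is oxygen in the methoxy member and sulfur in the methylthio member. All other atoms are common to both members. The ylide is an open chain: N4 bears a methyl group and a formal positive charge, is double-bonded to C6, and is joined to the methylene end C10, which bears the formal negative charge. C6 holds one hydrogen and an acetyl group, attached through C8. The alkyne is terminal: C3 bears a hydrogen and is joined to C2 by the triple bond. In both members two bonds form, C6-C2 and C10-C3, and no bond breaks. The triple bond C2-C3 becomes a double bond, and the double bond between N4 and C6 becomes a single bond. The changed group stands on C2, an atom that gains a bond. Each product is a five-membered ring of C2, C3, C10, N4 and C6, with one nitrogen atom and one carbon-carbon double bond. N4 keeps its methyl group, C6 its acetyl group, and the methoxy or methylthio group remains on the ring carbon C2.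

No lower barrier is named where the two lie within 1.0 kcal/mol; each structure is the one optimised at B3LYP-D3(BJ)/def2-SVP, whatever the level of its energy; every barrier below is an electronic energy in the gas phase; the zero of both barriers is the separated molecules. For the methoxy member the barrier at M06-2X/def2-TZVP is 5.7 kcal/mol, for the methylthio member it is 3.4 kcal/mol: the methylthio member has the lower barrier, by 2.3 kcal/mol. At ωB97M-V/def2-TZVP one finds a barrier of 4.9 kcal/mol for the methoxy member and of 3.1 kcal/mol for the methylthio member: the two lie 1.8 kcal/mol apart, and the methylthio member has the lower barrier. The barriers move by -0.8 kcal/mol for the methoxy member and by -0.3 kcal/mol for the methylthio member between M06-2X/def2-TZVP and ωB97M-V/def2-TZVP; the gap between the two, counted as the methylthio member's barrier less the methoxy member's, changes from -2.3 kcal/mol to -1.8 kcal/mol, by 0.5 kcal/mol. With 120 pairs of 121 reactions of this class counted, a gap moves by 0.2 kcal/mol in the median where a barrier moves by 0.7 kcal/mol (sizes alone), and by 0.3 kcal/mol or less in eight pairs of ten; 74 of the pairs have a gap that is called at M06-2X/def2-TZVP: at ωB97M-V/def2-TZVP the order is kept in 67 of these, turned round in none and too close to call in 7; this pair is one of those counted. Turning to a further pair of the class, take the gap at M06-2X/def2-TZVP as the estimate of the gap at ωB97M-V/def2-TZVP, usually to within 0.3 kcal/mol; a barrier by itself moves by 0.7 kcal/mol in the median, at least twice as far as a gap (0.2 kcal/mol); these numbers are on the change of level alone, not on how true either level is. This pair's own move of the gap, 0.5 kcal/mol, lies beyond the 0.3 kcal/mol that covers eight cases of ten; and the order stands: the lower barrier is the methylthio member's at M06-2X/def2-TZVP and at ωB97M-V/def2-TZVP.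

How often such an estimate holds was counted on some computed cases of the class; for further cases it may hold less often.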